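`c1c[c:5]([S@@+:9]([CH2-:6])[CH2:7][CH3:8])ccn1`

In the drawn reactant, sulfur S9 bears a formal positive charge and three groups: a pyridine ring joined through C5, which stands opposite the ring nitrogen; a methylene carbon, C6, with a formal negative charge; and an ethyl group joined through C7. The methyl end of that ethyl group is C8, and H8 is one of its hydrogens. C6 and C7 both sit on S9, and C8 sits next to C7, so the chain C6, S9, C7, C8 links the carbon that carries H8 in the reactant to the carbon that carries it in the product. The reaction as drawn is `c1c[c:5]([S@@+:9]([CH2-:6])[CH2:7][CH3:8])ccn1>>c1c[c:5]([S:9][CH3:6])ccn1.[CH2:7]=[CH2:8]`. On the way from left to right, H8-C6 forms, while H8-C8 and C7-S9 break. C8-C7 rises to a double bond, and C7 and C8 leave as ethene, `C=C`. S9 stays on C5 and C6 in the neutral sulfide `[CH3:6][S:9][c:5]1ccncc1`, where C6 has become a methyl carbon. Neither product carries a formal charge. As drawn, from left to right, this step is an alpha',beta elimination of a free sulfonium ylide over five centres, the ylide carbon taking the beta hydrogen, giving an alkene and a sulfide.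

The saddle point and the minima on both sides were optimised at B3LYP-D3(BJ)/def2-SVP, and each further level is a single point on those geometries. How high is the saddle point above the reactant at the level of the geometries? How much energy separates the two sides of the reaction? And how far do these numbers differ from level to level? Energies are given in electronic energy at B3LYP-D3(BJ)/def2-SVP in the gas phase, unless something else is named, and a barrier is counted from the reactant at its lowest located minimum. The optimised path has a barrier in electronic energy above the reactant at its lowest located minimum at B3LYP-D3(BJ)/def2-SVP in the gas phase that comes to 11.2 kcal/mol. Its two ends are separated by a reaction energy of -31.2 kcal/mol in electronic energy between the separate, relaxed molecules of the two sides at B3LYP-D3(BJ)/def2-SVP in the gas phase.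

The next level to ask about is M06-2X/6-31G(d). The single point on the saddle point yields a barrier in electronic energy above the reactant at its lowest located minimum at M06-2X/6-31G(d)//B3LYP-D3(BJ)/def2-SVP in the gas phase that comes to 16.3 kcal/mol. Set against B3LYP-D3(BJ)/def2-SVP, M06-2X/6-31G(d)//B3LYP-D3(BJ)/def2-SVP raises the barrier, counted from the reactant at its lowest located minimum, by 5.1 kcal/mol, both in electronic energy in the gas phase. For the step as a whole, the corresponding entry is a reaction energy of -32.7 kcal/mol in electronic energy between the separate, relaxed molecules of the two sides at M06-2X/6-31G(d)//B3LYP-D3(BJ)/def2-SVP in the gas phase.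

The same functional with the second basis set is M06-2X/6-311+G(d,p). What does the saddle point come to there? The step has a barrier in electronic energy above the reactant at its lowest located minimum at M06-2X/6-311+G(d,p)//B3LYP-D3(BJ)/def2-SVP in the gas phase that comes to 16.9 kcal/mol. Set against B3LYP-D3(BJ)/def2-SVP, M06-2X/6-311+G(d,p)//B3LYP-D3(BJ)/def2-SVP raises the barrier, counted from the reactant at its lowest located minimum, by 5.7 kcal/mol, both in electronic energy in the gas phase. The two sides of the reaction are then separated by a reaction energy of -32.4 kcal/mol in electronic energy between the separate, relaxed molecules of the two sides at M06-2X/6-311+G(d,p)//B3LYP-D3(BJ)/def2-SVP in the gas phase.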